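`[H]/N=[C:9](\[CH:2]=[C:3](C)C)[NH:8]C`

I start with the ring. Four atoms carry everything that happens here: N8, C9, C2 and C3. In the reactant `[H]/N=[C:9](\[CH:2]=[C:3](C)C)[NH:8]C` they make an open chain. N8 is an amine nitrogen with a methyl group and a hydrogen. It is bonded to C9. C9 also holds the imine nitrogen, which stays outside the ring. C9 is bonded to C2, and C2 is drawn with a double bond to C3. C3 carries two methyl groups.

Now the product, `[H]/N=[C:9]1\[CH-:2][C:3](C)(C)[N@H+:8]1C`. The chain has closed on itself. N8-C3 forms, and that is the only new bond as drawn. N8 now has four partners and a positive formal charge. C2 has a negative formal charge. C3-C2 drops to a single bond. So I have a ring of four atoms, with plus and minus charges drawn across it.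

I write down what is open. Where does the transition state lie on the way from chain to ring? Do the bonds change in one go or in separate stages? How long is N8-C3 at the top, and how high is the top?

I need conventions before any number. For energies, unless something else is named, an energy here is an electronic energy at B3LYP-D3(BJ)/def2-SVP in the gas phase, and a barrier is counted from the minimum at the reactant end of the path. For bonding, the bond orders are of Wiberg's kind, in the IAO basis.

I begin at the reactant end of the stretch and look at the gap between N8 and C3. In the calculation, at 1% of the stretch of the path in which the bonds change the electronic energy at B3LYP-D3(BJ)/def2-SVP in the gas phase is 38.9 kcal/mol above the minimum at the reactant end of the path, with N8-C3 at 2.43 Å (bond order 0.05).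

I note that and move on. The thing to watch next is the same pair of atoms, N8 and C3, at the transition state. Where on the path is that? According to the calculation, the transition state lies at 62% of the stretch of the path in which the bonds change. I go there. The calculation finds that at 62% of the stretch of the path in which the bonds change the electronic energy at B3LYP-D3(BJ)/def2-SVP in the gas phase is 57.9 kcal/mol above the minimum at the reactant end of the path, with N8-C3 at 1.96 Å (bond order 0.50).

Next question: at which place does the new bond pass the midpoint of its own change? In the calculation, N8-C3 reaches half of its change at 57% of the stretch of the path in which the bonds change.

How is the position of the saddle point to be called, then? I let the bond changes decide: judged by how far the bond changes have come, the transition state is central.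

Then the matter of stages. As drawn, two bonds are involved, one new and one that shifts in order. Do they move as one event? The calculation says that along the path the bonds change in one stage.

Now the height. I have followed the energy along the path, and now I want it as a barrier. The ring closure has a barrier of 57.9 kcal/mol in electronic energy above the minimum at the reactant end of the path at B3LYP-D3(BJ)/def2-SVP in the gas phase. I also want a second opinion on the same geometries, and that calculation gives a barrier of 57.9 kcal/mol in electronic energy above the minimum at the reactant end of the path at ωB97M-V/def2-TZVP//B3LYP-D3(BJ)/def2-SVP in the gas phase.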